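Notes on one pair, both reactions as drawn:

`Brc1ccc([S@:9]([S:4][CH3:5])=[O:6])cc1>>[CH2:5]=[S:4].Brc1ccc([S:9][OH:6])cc1`

`N#C[S@:9]([S:4][CH3:5])=[O:6]>>[CH2:5]=[S:4].N#C[S:9][OH:6]`

The pair shown is made of two reactions of a single class: from left to right as drawn, a syn elimination of a thiosulfinate over five centres, giving a thiocarbonyl compound and a sulfenic acid each time.

The single change: where the 4-bromophenyl member has a 4-bromophenyl group on S9, the cyano member has a cyano group on S9. Left-hand side of each reaction: one molecule, in which S9 carries that group, O6 and S4, and S4 carries a methyl group, C5 with its three hydrogens, H5 among them. Right-hand side: two molecules. One is thioformaldehyde, made of S4 and C5 with the two remaining hydrogens, identical for both members. The other is a sulfenic acid: the group on S9, then O6, then H5.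

Bonds, the same in both members: H5-O6 is new on the right-hand side; H5-C5 and S4-S9 are gone. As drawn, C5-S4 rises to a double bond and S9-O6 drops to a single bond.

The changed group sits directly on S9 on each side: on an atom whose bonds change. On the left that sulfur also holds S4 and O6; on the right it holds O6 alone. In the 4-bromophenyl member a ring carbon makes the attachment and the bromine stands further off, at the para position; in the cyano member the cyano carbon makes it.

Two reaction energies within 1.0 kcal/mol of each other are too close to call; otherwise the more negative one is named as the lower; reactants and products keep their gas-phase structures, and the solvent model is applied to these in a single-point calculation; for both members the reaction energy is taken between the separate, relaxed molecules of the two sides, right-hand side less left-hand side; the reaction energies compared are electronic ones, from the single level B3LYP-D3(BJ)/def2-SVP.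

The 4-bromophenyl member's reaction energy in the gas phase amounts to 20.7 kcal/mol, the cyano member's to 10.8 kcal/mol; the two differ by 9.9 kcal/mol, with the cyano member the lower.

In a conductor-like polarizable continuum model of acetonitrile, 18.4 kcal/mol is computed as the reaction energy of the 4-bromophenyl member, 7.4 kcal/mol as that of the cyano member: a difference of 11.0 kcal/mol, and the cyano member lies lower.

The difference, the cyano member's reaction energy less the 4-bromophenyl member's, is what a formal exchange would cost or give: the cyano member's reaction forwards together with the 4-bromophenyl member's backwards.

Between the gas phase and the conductor-like model of acetonitrile the shifts in reaction energy are -2.3 kcal/mol for the 4-bromophenyl member, -3.4 kcal/mol for the cyano member; the difference was -9.9 kcal/mol and becomes -11.0 kcal/mol: a change of 1.1 kcal/mol.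

For this class the count runs over 64 pairs, which draw on 51 reactions: this change of medium shifts a reaction energy by 2.3 kcal/mol and the difference within a pair by 0.5 kcal/mol, median sizes; in eight pairs out of ten the difference changes by at most 1.2 kcal/mol; ranking is possible in the gas phase for 52 pairs: in the conductor-like model of acetonitrile the ranking comes out the same in 47, opposite in none, too close to call in 5; this pair was itself counted.

On a further pair from this class, the difference in the conductor-like model of acetonitrile can be put equal to the one in the gas phase, a rule that is off by 1.2 kcal/mol or less eight times out of ten; of the 52 ranked pairs the ranking survives in 47; the 0.5 kcal/mol of a difference compares with 2.3 kcal/mol for a reaction energy on its own: at least double; what is measured is the change of medium, not the error of the continuum model.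

This pair's own difference changes by 1.1 kcal/mol between the two settings, within the rule's 1.2 kcal/mol; the cyano member stays the lower member, in the gas phase and in the conductor-like model of acetonitrile.

How often such an estimate holds was counted on some computed cases of the class; for further cases it may hold less often.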